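Notes to self on the formyl transfer onto an imine. Start from what is drawn. The imine `[H]/[N:8]=[CH:1]\C` has a methyl group and a hydrogen on C1, and N8 bears only a hydrogen. The partner `O=[CH:5][NH:9]O` has a formyl carbon C5, with its oxygen and one hydrogen, joined to N9, and N9 bears a hydrogen and a hydroxyl group. In the product `C[C@@H:1]([NH:8][CH:5]=O)[NH:9]O` carbon C1 holds the methyl group and both nitrogens, and the formyl group sits on N8. Reading the two sides against each other: C1-N9 forms, N8-C5 forms, N9-C5 breaks, and C1-N8 drops to a single bond. The reacting atoms C1, N8, C5 and N9 make a ring of four atoms at the transition state.

What would one expect from the structures alone? The forecaster reasoned that N9 would attack C1 as the most accessible electrophile, so that C1-N9 should change before N9-C5. It thought that negative character would then build up on N8 and should push that nitrogen onto C5. The forecaster pictured an addition to the imine followed by the migration of the formyl group, so the path should run in two stages through one saddle point. The forecaster argued that a ring of four atoms and the cleavage of the amide bond should be costly, and that charge separation would be poorly stabilised with no medium around it, so it expected a high barrier. The forecaster judged that the transition state should be central, since bond formation would be partly done there and the breaking bond would be stretched.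

Now the path itself. Conventions before any number: barriers are counted from the complex of the two partners; unless something else is named they are given in electronic energy, in the gas phase, at B3LYP-D3(BJ)/def2-SVP. Likewise, bond orders are Wiberg bond orders in the IAO basis.

Look at the three distances around the ring near the reactant end: at 1% of the stretch of the path in which the bonds change the electronic energy at B3LYP-D3(BJ)/def2-SVP in the gas phase is 12.5 kcal/mol above the complex of the two partners, with C1-N9 at 2.67 Å (bond order 0.01), N8-C5 at 2.42 Å (0.06), N9-C5 at 1.40 Å (1.13).

Next question: how high is the top? The climb comes out as a 35.4 kcal/mol barrier in electronic energy above the complex of the two partners at B3LYP-D3(BJ)/def2-SVP in the gas phase. Single points on the same geometries give a 36.8 kcal/mol barrier in electronic energy above the complex of the two partners at ωB97M-V/def2-TZVP//B3LYP-D3(BJ)/def2-SVP in the gas phase. The blind forecast of 40.0 kcal/mol for the barrier in electronic energy above the complex of the two partners at B3LYP-D3(BJ)/def2-SVP in the gas phase came out 4.6 kcal/mol too high.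

Where on the path does the top sit? The transition state lies at 42% of the stretch of the path in which the bonds change. On its position, the blind forecast that the transition state would be central holds: judged by how far the bond changes have come, the transition state is central.

Which bonds move when? For the formyl carbon and its two nitrogens, along the path N8-C5 changes before N9-C5. As for the pair at N9, the blind forecast that C1-N9 would change before N9-C5 along the path stays open: the calculation does not settle it. Shape of the path: the forecast that the path would run in two stages does not hold: along the path the bonds change in one stage.

Now check the same three contacts at the product end: at 99% of the stretch of the path in which the bonds change the electronic energy at B3LYP-D3(BJ)/def2-SVP in the gas phase is 6.1 kcal/mol below the complex of the two partners, with C1-N9 at 1.48 Å (bond order 0.97), N8-C5 at 1.41 Å (1.09), N9-C5 at 2.37 Å (0.06).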